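`[CH:4]#[N+:8][CH2-:6].COC(=O)C[C:7]#[CH:3]>>COC(=O)C[C:7]1=[CH:3][CH2:6][N:8]=[CH:4]1`

`CC[C:4]#[N+:8][CH2-:6].COC(=O)C[C:7]#[CH:3]>>CC[C:4]1=[N:8][CH2:6][CH:3]=[C:7]1CC(=O)OC`

One class holds both reactions shown: taken from left to right as drawn, either one is a 1,3-dipolar cycloaddition of a nitrile ylide to an alkyne.

Both the hydrogen member and the ethyl member take the same alkyne on the left-hand side: its terminal carbon C3 is triply bonded to C7, and C7 carries a methylene group bonded to the methyl ester. The other reactant in each is a nitrile ylide, the chain C4, N8, C6, with a carbon-nitrogen triple bond at N8, a formal positive charge on N8 and a formal negative charge on the methylene carbon C6. The right-hand side of each member is one neutral molecule, a five-membered ring that contains one nitrogen atom. Two bonds are new in both reactions: C4-C7 and C6-C3, each a carbon-carbon single bond of the ring. No bond is gone. C7-C3, triple on the left-hand side, is a double bond on the right-hand side, and the carbon-nitrogen triple bond at N8 is a double bond in the ring. The one group changed sits on C4: the hydrogen member has a hydrogen there, the ethyl member an ethyl group. On both sides of each reaction that group is bonded directly to C4, an atom whose bonds change and one end of the new bond C4-C7.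

Lower means further towards the negative; at 1.0 kcal/mol or less apart, two reaction energies are too close to call; what is compared throughout is the electronic reaction energy at B3LYP-D3(BJ)/def2-SVP; reactants and products keep their gas-phase structures, and the solvent model is applied to these in a single-point calculation; either member's reaction energy is a difference between the separate, relaxed molecules of the two sides: right-hand side less left-hand side.

For the reaction energy in the gas phase the calculation returns -94.0 kcal/mol for the hydrogen member and -95.8 kcal/mol for the ethyl member: the ethyl member is lower in reaction energy by 1.8 kcal/mol.

The reaction energies in a conductor-like polarizable continuum model of toluene are -92.9 kcal/mol (the hydrogen member) and -94.5 kcal/mol (the ethyl member); the ethyl member's reaction energy is the lower of the two, by 1.6 kcal/mol.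

Run the ethyl member's reaction forwards and the hydrogen member's backwards, on paper: the energy of that exchange is the ethyl member's reaction energy less the hydrogen member's.

The step from the gas phase to the conductor-like model of toluene changes the reaction energy of the hydrogen member by +1.1 kcal/mol and that of the ethyl member by +1.3 kcal/mol: the difference goes from -1.8 kcal/mol to -1.6 kcal/mol, a change of 0.2 kcal/mol.

The count for this class covers 330 pairs built from 305 reactions: the median sizes are 0.6 kcal/mol for the shift of a reaction energy and 0.2 kcal/mol for the change of a difference; in eight pairs out of ten the change stays at 0.3 kcal/mol or less; 193 pairs can be ranked in the gas phase, and in the conductor-like model of toluene the ranking is unchanged in 183, reversed in none and lost, as too close, in 10; the pairs counted for the class include this pair.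

On a further pair from this class, no correction is applied: the difference in the gas phase is taken over in the conductor-like model of toluene, and eight times out of ten that misses by 0.3 kcal/mol or less; in 183 of the 193 ranked pairs the lower member stays the same; one reaction energy alone shifts by 0.6 kcal/mol in the median, at least double the 0.2 kcal/mol of a difference; the 0.3 kcal/mol reflects how the differences scatter, not how accurate the continuum model is.

This pair: a change of 0.2 kcal/mol in the difference, within the 0.3 kcal/mol that covers eight pairs in ten; the ethyl member stays the lower member, in the gas phase and in the conductor-like model of toluene.

How often such an estimate holds was counted on some computed cases of the class; for further cases it may hold less often.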